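Read the drawing for what sits where: `COC(=O)[C:9]#[N+:8][N-:3]C.CN(C)[C:5]#[N:2]>>COC(=O)[c:9]1[n:8][n:3](C)[c:5](N(C)C)[n:2]1`. On the left, an ester group sits on C9, a methyl group sits on N3, and N8 stands between those two atoms with a formal plus charge, while N3 carries the formal minus. In the other molecule, a dimethylamino group sits on C5, and N2 is the end of the cyano group and carries nothing else.

The step drawn here, read from left to right, is a 1,3-dipolar cycloaddition of a nitrile imine to a cyano group.

Partner A is `C[N-:3][N+:8]#[C:9]C(=O)OC`, which bears N3, N8 and C9, and partner B is `CN(C)[C:5]#[N:2]`, which bears N2 and C5. Two bonds have to form, C9-N2 and N3-C5, and they close a ring of five atoms. That ring holds C9, N8, N3, C5 and N2, with the ester group still on C9, the methyl group still on N3 and the dimethylamino group still on C5. Nothing breaks outright as drawn, but C9-N8 and N2-C5 are triple on the left and ring bonds on the right.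

For what follows, the charges are IAO charges and the bond orders are of Wiberg's kind, in the IAO basis, at B3LYP-D3(BJ)/def2-SVP. Which of the two new bonds has come further at the top of the climb? Which partner gives up electrons? What does it cost to bend each partner into shape?

The optimised structure has C9-N2 at 2.02 Å and N3-C5 at 2.81 Å at the transition state. The bond order of C9-N2 at the transition state, 0.30, is larger than that of N3-C5, 0.06. The two drawn triple bonds stand at a bond order of 1.95 for C9-N8 at the transition state and a bond order of 2.57 for N2-C5. Along the path C9-N2 changes before N3-C5. In terms of progress, C9-N2 has made 24% of its change in bond order at the transition state, and N3-C5 has made 5% of its change in bond order. The transition state is early, and the path runs in two stages through a single transition state, with no minimum between them.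

Now the flow of charge. Partner B has given up 0.16 e of charge at the transition state, and partner A has taken up 0.16 e of charge at the transition state. Turning to the frontier orbitals, the gap from the HOMO of partner A to the LUMO of partner B at B3LYP-D3(BJ)/def2-SVP, 7.5 eV, is larger than the gap from the HOMO of partner B to the LUMO of partner A at B3LYP-D3(BJ)/def2-SVP, 5.4 eV.

Next come the energies: unless something else is named, an energy here is a free energy (harmonic, 1 M) at ωB97M-V/def2-TZVP on geometries from B3LYP-D3(BJ)/def2-SVP in the gas phase and a barrier is counted from the separated molecules. For the bending, the electronic distortion energy of partner B at B3LYP-D3(BJ)/def2-SVP in the gas phase, 0.9 kcal/mol, is smaller than that of partner A, 13.9 kcal/mol. Against that cost stands an electronic interaction energy of -13.8 kcal/mol between the two distorted partners at the transition state at B3LYP-D3(BJ)/def2-SVP in the gas phase.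

How high is the climb from the two starting molecules? The calculation gives a 16.8 kcal/mol barrier at ωB97M-V/def2-TZVP//B3LYP-D3(BJ)/def2-SVP in the gas phase, in free energy (harmonic, 1 M), above the separated molecules.

And where does the step end? It ends at a -70.3 kcal/mol reaction energy at ωB97M-V/def2-TZVP//B3LYP-D3(BJ)/def2-SVP in the gas phase, in free energy (harmonic, 1 M), between the separate, relaxed molecules of the two sides.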